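You asked: when the group beside the reacting ring carbon changes, how high is the barrier of this oxygen-to-sulfur rearrangement, and which other quantity changes with it?

Let us begin with the drawing, and take the 2-chlorophenyl member: `C[C:2](=[S:9])[O:7][c:6]1ccccc1-c1ccccc1Cl>>C[C:2]([S:9][c:6]1ccccc1-c1ccccc1Cl)=[O:7]`. The ring carbon C6 carries O7, and O7 is bonded to C2. That carbon also bears a methyl group and the double-bonded S9. In all twelve members, C6-S9 forms and C6-O7 breaks. O7-C2 rises to a double bond, and C2-S9 drops to a single bond.

What differs is one group, and it stands on the ring carbon right beside C6. The reacting atoms themselves stay the same throughout. Now sort the members by what that group attaches through. Seven members carry another six-membered ring bonded straight to that carbon: 2-chlorophenyl, 3,5-difluorophenyl, 3-cyanophenyl, pentafluorophenyl, 4-fluorophenyl, 4-bromophenyl and 4-pyridyl. The phenoxy member, `CC(=S)Oc1ccccc1Oc1ccccc1`, links its ring through an oxygen atom. The methoxymethyl and propyl members attach through a methylene carbon, as in `CCCc1ccccc1OC(C)=S`. The acetyl(methyl)amino and nitro members attach through nitrogen, and in the nitro member, `CC(=S)Oc1ccccc1[N+](=O)[O-]`, that nitrogen has a formal positive charge as drawn.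

How high are the barriers, then, and how do these groups of members line up? Here the level is ωB97M-V/def2-TZVP//B3LYP-D3(BJ)/def2-SVP in the gas phase, energies are told in electronic energy and a barrier is measured from the reactant at its lowest located minimum, save where something else is named. In rising order of the barrier in electronic energy above the reactant at its lowest located minimum at ωB97M-V/def2-TZVP//B3LYP-D3(BJ)/def2-SVP in the gas phase: the nitro member, 37.4 kcal/mol; the acetyl(methyl)amino member, 43.5 kcal/mol, and the 2-chlorophenyl member, 43.6 kcal/mol, and the methoxymethyl member, 43.6 kcal/mol, and the pentafluorophenyl member, 43.6 kcal/mol, and the 3,5-difluorophenyl member, 43.9 kcal/mol, and the 3-cyanophenyl member, 44.0 kcal/mol, and the phenoxy member, 44.1 kcal/mol, and the 4-pyridyl member, 44.2 kcal/mol, and the 4-bromophenyl member, 44.3 kcal/mol, and the 4-fluorophenyl member, 44.4 kcal/mol, and the propyl member, 44.4 kcal/mol, about the same. The spread comes to a range of 7.0 kcal/mol between the lowest and the highest value of the barrier in electronic energy above the reactant at its lowest located minimum at ωB97M-V/def2-TZVP//B3LYP-D3(BJ)/def2-SVP in the gas phase in the series. At the level of the geometries, the companion value is a range of 6.0 kcal/mol between the lowest and the highest value of the barrier in electronic energy above the reactant at its lowest located minimum at B3LYP-D3(BJ)/def2-SVP in the gas phase in the series.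

Which other quantity changes from member to member along with the barrier? Let us ask about one at a time, beginning with the energy of the whole rearrangement. Start with a reaction energy of -11.8 kcal/mol in electronic energy between the reactant and the product, each at its lowest located minimum at ωB97M-V/def2-TZVP//B3LYP-D3(BJ)/def2-SVP in the gas phase for the nitro member. Beside it stands a reaction energy of -13.3 kcal/mol in electronic energy between the reactant and the product, each at its lowest located minimum at ωB97M-V/def2-TZVP//B3LYP-D3(BJ)/def2-SVP in the gas phase for the phenoxy member. Next comes a reaction energy of -10.9 kcal/mol in electronic energy between the reactant and the product, each at its lowest located minimum at ωB97M-V/def2-TZVP//B3LYP-D3(BJ)/def2-SVP in the gas phase for the 3,5-difluorophenyl member. Then there is a reaction energy of -11.1 kcal/mol in electronic energy between the reactant and the product, each at its lowest located minimum at ωB97M-V/def2-TZVP//B3LYP-D3(BJ)/def2-SVP in the gas phase for the propyl member.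

Now look at the saddle point itself, where two bonds at C6 are changing. Charges are IAO charges and bond orders are Wiberg bond orders in the IAO basis, at B3LYP-D3(BJ)/def2-SVP. How long are those two bonds? The optimised structures have C6-S9 at 2.15 Å and C6-O7 at 1.76 Å at the transition state of the nitro member. Alongside that, take C6-S9 at 2.33 Å and C6-O7 at 1.91 Å at the transition state of the propyl member. A third case is C6-S9 at 2.28 Å and C6-O7 at 1.86 Å at the transition state of the phenoxy member. And how far has each bond come? The transition state is central in all twelve members. Within one member, at the transition state of the phenoxy member, C6-O7 and C6-S9 are about equally far along.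

What charge does the departing O7 carry in each member? In rising order of the charge on O7 at the transition state: the propyl member, -0.37 e, and the 2-chlorophenyl member, -0.36 e, and the 3,5-difluorophenyl member, -0.36 e, and the 3-cyanophenyl member, -0.36 e, and the 4-bromophenyl member, -0.36 e, and the 4-fluorophenyl member, -0.36 e, and the 4-pyridyl member, -0.36 e, and the acetyl(methyl)amino member, -0.36 e, and the methoxymethyl member, -0.35 e, and the pentafluorophenyl member, -0.35 e, and the phenoxy member, -0.35 e, about the same; the nitro member, -0.31 e.

And what of the ring carbon C6, which exchanges one partner for another? In rising order of the charge on C6 at the transition state: the phenoxy member, 0.11 e; the acetyl(methyl)amino member, 0.14 e, and the 2-chlorophenyl member, 0.15 e, and the 3,5-difluorophenyl member, 0.15 e, and the 3-cyanophenyl member, 0.15 e, and the 4-bromophenyl member, 0.15 e, and the 4-fluorophenyl member, 0.15 e, and the 4-pyridyl member, 0.15 e, and the methoxymethyl member, 0.15 e, and the nitro member, 0.15 e, and the propyl member, 0.15 e, and the pentafluorophenyl member, 0.16 e, about the same.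

That leaves the incoming S9, and three members can stand for the groups drawn above: 0.08 e on S9 at the transition state of the nitro member, -0.01 e on S9 at the transition state of the phenoxy member and -0.06 e on S9 at the transition state of the propyl member.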